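`C[Se@@:4](=[O:3])[C@:9](C)(CCc1ccco1)[CH3:8]`

The selenoxide `C[Se@@](=O)C(C)(C)CCc1ccco1` carries on its selenium, Se4, a methyl group and the doubly bonded oxygen O3. The third partner of Se4 is C9, which bears two methyl groups and a two-carbon chain that ends in a furan ring, attached at the ring carbon next to the ring oxygen. As drawn, the reaction is `C[Se@@:4](=[O:3])[C@:9](C)(CCc1ccco1)[CH3:8]>>C[Se:4][OH:3].C[C:9](CCc1ccco1)=[CH2:8]`. The step drawn here, read from left to right, is a selenoxide syn elimination. One of the methyl groups on C9 is C8, and H8 is one of its three hydrogens. H8 passes from C8 to O3: the H8-C8 bond breaks and the H8-O3 bond forms. In the same step the C9-Se4 bond breaks, Se4-O3 drops to a single bond, and C8-C9 rises to a double bond. Two molecules stand on the right. In the selenium product `C[Se:4][OH:3]`, Se4 is bonded to its methyl group and to O3, and O3 carries the former H8. The alkene `[CH2:8]=[C:9](C)CCc1ccco1` has a methylene end at C8, and C9 bears the other methyl group and the chain with the furan ring. One level serves throughout, B3LYP-D3(BJ)/def2-SVP, and the energies are electronic; the structures are the gas-phase ones throughout, and a solvent model is laid on them in single-point calculations; a barrier is counted from the reactant at its lowest located minimum. From the gas phase to a conductor-like polarizable continuum model of toluene this step's barrier goes from 17.5 kcal/mol to 18.9 kcal/mol: the change of medium shifts the barrier by +1.4 kcal/mol. Among the steps counted for the class, 134 in all, the median shift of the barrier is +1.1 kcal/mol; eight of ten lie between +0.4 kcal/mol and +1.5 kcal/mol; this step is one of the counted; it lies within that span. With a further step of the class in view, its barrier in the gas phase plus 1.1 kcal/mol stands for the one in the conductor-like model of toluene, the margin being 0.7 kcal/mol, the farthest that the span runs from its median; that margin is on the change of medium alone; at 0.7 kcal/mol the margin is over half of the median's 1.1 kcal/mol: the rule says which way the barrier shifts rather than how far. With this step's own numbers the rule reads 17.5 kcal/mol plus 1.1 kcal/mol, or 18.6 kcal/mol; computed in the conductor-like model of toluene, the barrier is 18.9 kcal/mol, a distance of 0.3 kcal/mol, inside the margin; had nothing been added, 1.4 kcal/mol would lie between the two. This step's gas-phase barrier is better taken from ωB97M-V/def2-TZVP, which on the same geometries gives 25.9 kcal/mol.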